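What sits at the reacting atoms of `CC(=O)c1ccc(-c2ccc[n:1][c:3]2[N:4]=[N+:9]=[N-:8])cc1>>CC(=O)c1ccc(-c2ccc[n:1]3[c:3]2[n:4][n:9][n:8]3)cc1`? C3 is a ring carbon of a pyridine, and it bears an azide group through N4. N1 is the ring nitrogen of that pyridine, bonded directly to C3, and it carries no substituent. The other ring neighbour of C3 is a carbon that bears a phenyl ring, and this phenyl ring has an acetyl group in the para position.

As drawn, from left to right, this step is an azide-tetrazole ring closure.

How is the azide group drawn on the left? It is an open chain of three nitrogens, running from N4 through N9 to N8. N9 has a positive formal charge and N8 a negative one, which leaves the molecule neutral overall. N8 stands at the end of the chain, with N9 as its sole partner.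

Which bonds differ between the two sides? The drawing has one new bond, N1-N8, which joins the ring nitrogen to the end of the azide chain. No bond is gone from the drawing. C3-N4, a single bond on the left, gains double-bond character in the product.

What molecule stands on the right? It is `CC(=O)c1ccc(-c2ccc[n:1]3[c:3]2[n:4][n:9][n:8]3)cc1`, a fused system of two rings. The new ring is five-membered and runs through N1, N8, N9, N4 and C3, which makes four nitrogens and one carbon. It shares N1 and C3 with the six-membered ring. N1 now has three partners: C3, a ring carbon and N8. The product is drawn with no formal charges.

A reaction energy is the difference between the reactant and the product, each at its lowest located minimum; electronic energies in the gas phase are used throughout; the geometries come from B3LYP-D3(BJ)/def2-SVP and stay the same at both levels. For this step the calculation gives a reaction energy of -0.8 kcal/mol at B3LYP/def2-SVP and of -1.3 kcal/mol at B3LYP-D3(BJ)/def2-SVP; the shift is -0.5 kcal/mol. For this class (401 counted steps), the shift has its median at -0.8 kcal/mol; -1.2 kcal/mol to -0.3 kcal/mol holds eight of ten; among those counted, this step lies inside that span. On a further step of the class, the class's rule gives its reaction energy at B3LYP-D3(BJ)/def2-SVP as the one at B3LYP/def2-SVP less 0.8 kcal/mol, allowing 0.5 kcal/mol (how far the span above reaches from its median); it is the shift's spread that the margin measures: how near either level comes to the true value is another matter. Worked on this step, -0.8 kcal/mol less 0.8 kcal/mol makes -1.6 kcal/mol; the calculation at B3LYP-D3(BJ)/def2-SVP has -1.3 kcal/mol, a gap of 0.3 kcal/mol, inside the margin.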